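`CO[C:2]1=[N:1][C@@H:7](c2ccc(C#N)cc2)[CH2:9]1`

I start with the ring. It has four atoms: N1, C2, C9 and C7. A methoxy group stands on C2, and C2 carries the double bond to N1. C7 holds one hydrogen and a benzene ring that bears a cyano group. C9 is a methylene between C2 and C7. Now I write the step down: `CO[C:2]1=[N:1][C@@H:7](c2ccc(C#N)cc2)[CH2:9]1>>CO[C:2](/[N:1]=[CH:7]/c1ccc(C#N)cc1)=[CH2:9]`. I read the changes off the drawing. C9-C7 breaks, so the ring opens. C9-C2 rises to a double bond. N1-C7 rises to a double bond. C2-N1 drops to a single bond. The methoxy group stays on C2, and the benzene ring stays on C7.

As drawn, from left to right, this step is a four-electron ring opening of a 1-azetine.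

How high is the saddle point? Which number do I call the barrier once the kind of energy changes? From where do I count it? I need a convention for this: energies are given in electronic energy at ωB97M-V/def2-TZVP//B3LYP-D3(BJ)/def2-SVP in the gas phase, unless something else is named, and a barrier is counted from the reactant at its lowest located minimum.

I begin with the plain climb. The saddle point stands at a 34.8 kcal/mol barrier in electronic energy above the reactant at its lowest located minimum at ωB97M-V/def2-TZVP//B3LYP-D3(BJ)/def2-SVP in the gas phase. Zero-point energy comes next, and the calculation gives a 33.0 kcal/mol barrier in electronic energy with zero-point energy above the reactant at its lowest located minimum at ωB97M-V/def2-TZVP//B3LYP-D3(BJ)/def2-SVP in the gas phase. Then I go to enthalpy. The enthalpy of activation is the enthalpy difference between the saddle point and the reactant, with zero-point and thermal terms included. For this step I have a 33.0 kcal/mol barrier in enthalpy above the reactant at its lowest located minimum at ωB97M-V/def2-TZVP//B3LYP-D3(BJ)/def2-SVP in the gas phase. Free energy is the next kind, and I take it with harmonic modes. Here I find a 33.4 kcal/mol barrier in free energy (harmonic, 1 atm) above the reactant at its lowest located minimum at ωB97M-V/def2-TZVP//B3LYP-D3(BJ)/def2-SVP in the gas phase. Now I treat the low modes differently. The climb comes out as a 33.2 kcal/mol barrier in free energy (low modes after Grimme, 1 atm) above the reactant at its lowest located minimum at ωB97M-V/def2-TZVP//B3LYP-D3(BJ)/def2-SVP in the gas phase. As a shift, going from electronic energy to free energy (low modes after Grimme, 1 atm) at B3LYP-D3(BJ)/def2-SVP in the gas phase lowers the barrier, counted from the reactant at its lowest located minimum, by 1.6 kcal/mol. I change the standard state as well. With harmonic modes I get a 33.4 kcal/mol barrier in free energy (harmonic, 1 M) above the reactant at its lowest located minimum at ωB97M-V/def2-TZVP//B3LYP-D3(BJ)/def2-SVP in the gas phase. With the low modes I get a 33.2 kcal/mol barrier in free energy (low modes after Grimme, 1 M) above the reactant at its lowest located minimum at ωB97M-V/def2-TZVP//B3LYP-D3(BJ)/def2-SVP in the gas phase.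

Now the starting point. This step has one reactant molecule. The minimum at the end of the path is a starting point of its own. From there I count a 34.8 kcal/mol barrier in electronic energy above the minimum at the reactant end of the path at ωB97M-V/def2-TZVP//B3LYP-D3(BJ)/def2-SVP in the gas phase.

Where does the step lead? It leads to the open chain with its methylene end at C9. The step has a 6.2 kcal/mol reaction energy in electronic energy between the minima at the two ends of the path at ωB97M-V/def2-TZVP//B3LYP-D3(BJ)/def2-SVP in the gas phase. The step also has a -0.6 kcal/mol reaction energy in electronic energy between the minima at the two ends of the path at B3LYP-D3(BJ)/def2-SVP in the gas phase.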